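`CCC[C:4]#[N+:5][S-:1].C[C:3]#[C:6]C(F)(F)F>>CCC[c:4]1[n:5][s:1][c:3](C)[c:6]1C(F)(F)F`

`COC(=O)C[C:4]#[N+:5][S-:1].C[C:3]#[C:6]C(F)(F)F>>COC(=O)C[c:4]1[n:5][s:1][c:3](C)[c:6]1C(F)(F)F`

Taken from left to right as drawn, the one reaction is a 1,3-dipolar cycloaddition of a nitrile sulfide to an alkyne and so is the other.

Same in both reactions: the alkyne on the left-hand side, with a methyl group on C3 and a trifluoromethyl group on C6, and the reacting end of the nitrile sulfide, where C4 is triple-bonded to N5 and N5 carries S1, with a formal plus charge on N5 and a formal minus charge on S1. The right-hand side of each reaction is a single neutral molecule, a five-membered ring of one sulfur, one nitrogen and three carbons. Reading round that ring: S1, N5, C4, C6, C3. Two bonds are new on the right-hand side, for both members: C4-C6 forms and S1-C3 forms. These two close the ring. The triple bond between C4 and N5 is gone on the right, and so is the triple bond between C6 and C3; each of these atom pairs is joined by a ring bond there. The formal charges are gone as well.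

Now the one thing that differs: the group on C4. In the propyl member it is a straight three-carbon chain. In the (methoxycarbonyl)methyl member it is a methylene carbon carrying a methyl ester, so the ester carbonyl carbon stands one atom away from C4. In both members the group sits directly on C4, an atom whose bonds change, on the left-hand side and on the right-hand side alike. On the right, C4 is the ring atom between N5 and C6.

Lower means further towards the negative; at 1.0 kcal/mol or less apart, two reaction energies are too close to call; the four reaction energies are electronic energies, computed at B3LYP-D3(BJ)/def2-SVP; the structures of reactants and products were optimised once, in the gas phase, and both media use them; both reaction energies are defined alike: the difference between the separate, relaxed molecules of the two sides, with the left-hand side subtracted.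

The propyl member's reaction energy in the gas phase amounts to -82.6 kcal/mol, the (methoxycarbonyl)methyl member's to -86.3 kcal/mol: the (methoxycarbonyl)methyl member is lower in reaction energy by 3.7 kcal/mol.

In a conductor-like polarizable continuum model of toluene the reaction energy of the propyl member is -79.8 kcal/mol and that of the (methoxycarbonyl)methyl member -83.7 kcal/mol; the (methoxycarbonyl)methyl member's reaction energy is the lower of the two, by 3.9 kcal/mol.

Subtracting the propyl member's reaction energy from the (methoxycarbonyl)methyl member's gives the energy of a formal exchange: the (methoxycarbonyl)methyl member's reaction forwards, the propyl member's backwards.

The step from the gas phase to the conductor-like model of toluene changes the reaction energy of the propyl member by +2.8 kcal/mol and that of the (methoxycarbonyl)methyl member by +2.6 kcal/mol; the difference reads -3.7 kcal/mol in the gas phase and -3.9 kcal/mol in the conductor-like model of toluene and so changes by 0.2 kcal/mol.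

For 363 pairs from 281 reactions of the class, a pair's difference changes by a median of 0.2 kcal/mol, against 1.8 kcal/mol for a reaction energy alone, both as sizes; in eight pairs out of ten the change is 0.6 kcal/mol or less; a lower member can be named in the gas phase in 186 pairs: in the conductor-like model of toluene the same member is lower in 176, the other in none, and the call is too close in 10; that count includes this pair.

If the pair is a new one of this class, estimate the difference in the conductor-like model of toluene by the one in the gas phase; eight times out of ten the two lie within 0.6 kcal/mol; in 176 of the 186 ranked pairs the lower member stays the same; one reaction energy alone shifts by 1.8 kcal/mol in the median, at least double the 0.2 kcal/mol of a difference; the accuracy of the continuum model is not what these counts test.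

Carried over unchanged, this pair's difference would be off by 0.2 kcal/mol, within the 0.6 kcal/mol allowed; in the gas phase as in the conductor-like model of toluene, the lower reaction energy belongs to the (methoxycarbonyl)methyl member.

How often such an estimate holds was counted on some computed cases of the class; for further cases it may hold less often.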